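Start with the two drawings. The furan `Br[c:2]1[cH:8][cH:6]o[cH:9]1` serves in both reactions: it carries a bromine on C2, and its ring carbons C6 and C9 flank the oxygen. The alkene partner is `[CH2:4]=[C:5](F)C(=O)OC` in the fluoro member and `[CH2:4]=[C:5](Br)C(=O)OC` in the bromo member. Its methylene end is C4, and its other end, C5, bears the ester group and the halogen. Two new bonds form, C6-C5 and C9-C4. The one change is the halogen on C5, and C5 is an atom that gains a bond.

The forecaster reasoned that both halogens would lower the acceptor orbital of the alkene. It thought that fluorine would undo part of this by lone-pair donation back into the alkene. It expected bromine to give less of that donation and to make a stabilizing contact with the furan ring. The forecaster judged that the extra size of bromine would count against the bromo member, but it concluded that the electronic effect and the contact would outweigh this. It expected the bromo member to have the lower barrier, and it guessed a figure for the gap.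

What follows is electronic energy at ωB97M-V/def2-TZVP on geometries from B3LYP-D3(BJ)/def2-SVP in the gas phase wherever nothing else is named, with each barrier counted from the separated molecules. On the direction, the blind forecast that the bromo member would have the lower barrier holds: the barrier in electronic energy above the separated molecules at ωB97M-V/def2-TZVP//B3LYP-D3(BJ)/def2-SVP in the gas phase for the bromo member, 17.2 kcal/mol, is lower than that for the fluoro member, 18.9 kcal/mol. In the calculation, the barrier in electronic energy above the separated molecules at ωB97M-V/def2-TZVP//B3LYP-D3(BJ)/def2-SVP in the gas phase of the bromo member lies 1.7 kcal/mol below that of the fluoro member. The blind forecast of 1.5 kcal/mol for the gap by which the bromo member would lie below the other, both barriers taken in electronic energy above the separated molecules at ωB97M-V/def2-TZVP//B3LYP-D3(BJ)/def2-SVP in the gas phase, came out 0.2 kcal/mol too small, which counts as a hit.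

What does each member's transition state look like? By bond order is meant the Wiberg bond order in the IAO basis, by charge the IAO charge, at B3LYP-D3(BJ)/def2-SVP. The halogen sits on C5. The bond to ask about next is C6-C5. Here C6-C5 at the transition state of the bromo member, 2.55 Å, is longer than that bond at the transition state of the fluoro member, 2.41 Å. The other new bond is C9-C4. For this one, C9-C4 at the transition state of the fluoro member, 1.92 Å, is longer than that bond at the transition state of the bromo member, 1.87 Å. Each member can then be read on its own: at the transition state of the fluoro member, C6-C5 is less advanced than C9-C4, and C9-C4 is further along than C6-C5 at the transition state of the bromo member. The transition state is central in both members.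

The charges on the two alkene carbons come next. The charge on C5 at the transition state of the bromo member, -0.17 e, is more negative than that at the transition state of the fluoro member, 0.19 e, and the charge on C4 at the transition state of the bromo member, -0.25 e, is more positive than that at the transition state of the fluoro member, -0.29 e. On the furan side, the two members are about the same in the charge on C6 and the charge on C9, all at the transition state.

The step ends in the oxygen-bridged product, `COC(=O)[C@@]1(F)C[C@H]2O[C@@H]1C=C2Br` for the fluoro member and `COC(=O)[C@]1(Br)C[C@@H]2O[C@H]1C=C2Br` for the bromo member. The reaction energy in electronic energy between the separate, relaxed molecules of the two sides at ωB97M-V/def2-TZVP//B3LYP-D3(BJ)/def2-SVP in the gas phase for the fluoro member, -16.5 kcal/mol, is higher than that for the bromo member, -18.0 kcal/mol.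

Does the C6-C5 distance go along with the barrier here?

In this pair the lower barrier in electronic energy above the separated molecules at ωB97M-V/def2-TZVP//B3LYP-D3(BJ)/def2-SVP in the gas phase goes with the longer C6-C5 distance at the transition state.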